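`C/[N+:3]([CH2-:5])=[CH:9]/C#N.O=[N+]([O-])[CH:4]=[CH2:6]`

The bonds at stake join C9 to C6 and C5 to C4, and the labels in the reaction as drawn mark all four of these carbons: `C/[N+:3]([CH2-:5])=[CH:9]/C#N.O=[N+]([O-])[CH:4]=[CH2:6]>>C[N:3]1[CH2:5][C@H:4]([N+](=O)[O-])[CH2:6][C@@H:9]1C#N`. As drawn, from left to right, this step is a 1,3-dipolar cycloaddition of an azomethine ylide to an alkene.

Take the two molecules in turn. The ylide is `[CH2-:5]/[N+:3](C)=[CH:9]\C#N`. Its working part runs C5, N3, C9. N3 stands in the middle, drawn with a positive charge, and it carries a methyl group. C5 is a bare methylene end, drawn with a negative charge and joined to N3 by a single bond. C9 is joined to N3 by a double bond, and it bears one hydrogen and a cyano group. The two ends of the ylide are different: one has two hydrogens, the other has a hydrogen and the cyano group.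

The alkene is `[CH2:6]=[CH:4][N+](=O)[O-]`. Its two carbons are C4 and C6, joined by a double bond. C4 bears the nitro group and one hydrogen. C6 is a methylene end with two hydrogens and no other group.

Now the pairing. The new bond C9-C6 ties the cyano-bearing end of the ylide to the methylene end of the alkene. The new bond C5-C4 ties the methylene end of the ylide to the nitro-bearing carbon. Each new bond joins a carbon with a group on it to a methylene carbon. In the same step, C6-C4 drops to a single bond.

The product is `C[N:3]1[CH2:5][C@H:4]([N+](=O)[O-])[CH2:6][C@@H:9]1C#N`, with a five-membered ring. Going round it, the atoms are N3, C5, C4, C6 and C9. N3 ends with three single bonds, to the methyl group, to C5 and to C9, and the formal charges drawn on N3 and C5 in the ylide are gone. The nitro group stays on C4 and the cyano group stays on C9. Both of these carbons keep one hydrogen and are drawn as stereocentres, while C5 and C6 are methylene carbons of the ring. The saddle point of this step has the exo shape.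

Counted from the complex of the two partners, the energies are electronic, at B3LYP-D3(BJ)/def2-SVP in the gas phase; how far a bond has come is measured by the share made of its change in Wiberg bond order from end to end of the path. 1.8 kcal/mol is the barrier, -46.8 kcal/mol the reaction energy. At the saddle point C9-C6 measures 2.39 Å (bond order 0.28) and C5-C4 measures 2.52 Å (bond order 0.20). The 258 steps of its class, computed alike, have a median of 27% for how far the two forming bonds have come at the saddle point, and eight of ten lie between 20% and 30%; here it is 21% on the mean: this step lies at the lower edge of that span, within a point of its end. Up to a reaction energy of -43.0 kcal/mol, their median, these steps make up the more downhill half, with saddle points at a median of 26%; the other half at 27%: within a point of each other: in this class the two halves do not part; this step is of the more downhill half. Taken class by class, 87 classes computed alike: the classes' saddle points lie at a median of 27% in the third with the most downhill median reaction energies (-107.9 kcal/mol to -31.5 kcal/mol), 39% in the middle third, 51% in the third at the uphill end (-9.5 kcal/mol to +39.7 kcal/mol); this step's class, at -43.0 kcal/mol, belongs to the first third; for related steps textbooks know this direction, the more downhill the earlier the saddle point, as the Hammond postulate. On a next step of this step's class allow for 7 points to either side of the class's median: eight of ten or more of its steps lie within that. For steps of this kind the more reliable ωB97M-V/def2-TZVP puts the reaction energy about 9 kcal/mol lower than B3LYP-D3(BJ)/def2-SVP does, which would make it about -56 kcal/mol for this step. At ωB97M-V/def2-TZVP the median reaction energy for this step's class would be about -52 kcal/mol in place of -43.0 kcal/mol.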